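`CC(C)[N:3]=[N+:5]=[N-:9].N#CC[CH:2]=[CH2:1]`

The ring in which the bonds change here has five atoms: N3, N5 and N9 of `CC(C)[N:3]=[N+:5]=[N-:9]`, and C1 and C2 of `N#CC[CH:2]=[CH2:1]`. The isopropyl group stands on N3, at one end of the nitrogen chain. N9 stands at the other end, with N5 between them. The chain is drawn with a positive charge on N5 and a negative charge on N9. On the alkene, C2 carries the cyanomethyl group and C1 is a methylene end. Two carbon-nitrogen bonds must form, and the two ends of the chain can meet the two carbons in two ways.

On the substituted carbon at substituted nitrogen path, N3-C2 and N9-C1 form: `CC(C)[N:3]=[N+:5]=[N-:9].N#CC[CH:2]=[CH2:1]>>CC(C)[N:3]1[N:5]=[N:9][CH2:1][C@@H:2]1CC#N`. On the substituted carbon at terminal nitrogen path the pairing is crossed, and N3-C1 and N9-C2 form: `CC(C)[N:3]=[N+:5]=[N-:9].N#CC[CH:2]=[CH2:1]>>CC(C)[N:3]1[N:5]=[N:9][C@@H:2](CC#N)[CH2:1]1`. Along both paths N3-N5 drops to a single bond, and C1-C2 drops to a single bond as well. Both products hold every atom of the two starting molecules and have a ring of five atoms, and neither product carries a formal charge. They differ in the place of the cyanomethyl group, which stands next to the isopropyl-bearing nitrogen in `CC(C)N1N=NC[C@@H]1CC#N` and next to the terminal nitrogen in `CC(C)N1C[C@H](CC#N)N=N1`.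

The fork leaves several questions open. How far has each new bond come at each transition state? How high is each barrier, counted from the same two molecules? Does one pairing give a product of lower energy? And how is charge spread over the ring atoms at the two saddle points?

The bond changes come first, and two terms need fixing for them: bond orders are Wiberg bond orders in the IAO basis and charges are IAO charges, at B3LYP-D3(BJ)/def2-SVP. Within the straight pairing, at the transition state of the substituted carbon at substituted nitrogen path, N9-C1 and N3-C2 are about equally far along. Within the crossed pairing, at the transition state of the substituted carbon at terminal nitrogen path, N3-C1 and N9-C2 are about equally far along. And where do the saddle points stand along their paths? The transition state is early in both paths.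

Now the heights of these two structures. One convention covers the energies from here on: energies are given in electronic energy at ωB97M-V/def2-TZVP//B3LYP-D3(BJ)/def2-SVP in the gas phase and a barrier is counted from the separated molecules, unless something else is named. Both paths start from the same pair of molecules, and the barrier in electronic energy above the separated molecules at ωB97M-V/def2-TZVP//B3LYP-D3(BJ)/def2-SVP in the gas phase on the substituted carbon at terminal nitrogen path, 17.4 kcal/mol, and that on the substituted carbon at substituted nitrogen path, 17.9 kcal/mol, are about the same. Stated as a gap, the barrier in electronic energy above the separated molecules at ωB97M-V/def2-TZVP//B3LYP-D3(BJ)/def2-SVP in the gas phase of the substituted carbon at substituted nitrogen path and that of the substituted carbon at terminal nitrogen path lie 0.5 kcal/mol apart, which counts as about the same. Between the two pairings, then, the substituted carbon at terminal nitrogen path and the substituted carbon at substituted nitrogen path lie too close to name a winner. The paths end in different rings, and the reaction energy in electronic energy between the separate, relaxed molecules of the two sides at ωB97M-V/def2-TZVP//B3LYP-D3(BJ)/def2-SVP in the gas phase on the substituted carbon at substituted nitrogen path, -30.0 kcal/mol, is higher than that on the substituted carbon at terminal nitrogen path, -31.3 kcal/mol.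

What differs between the two transition states? Much of the comparison comes out even: the two paths are about the same in the mean share of their change in bond order that the two forming bonds have made, the charge on N3 and the synchronicity, all at the transition state. The charges on the individual atoms remain to be read. Take N9, the terminal nitrogen, which bonds to C1 on one path and to C2 on the other. For this atom, the charge on N9 at the transition state of the substituted carbon at substituted nitrogen path, -0.17 e, is more positive than that at the transition state of the substituted carbon at terminal nitrogen path, -0.20 e.

The carbons come next, each of them meeting a different nitrogen on the two paths. The straight pairing has -0.09 e on C2 at the transition state of the substituted carbon at substituted nitrogen path and -0.30 e on C1. The crossed pairing has -0.15 e on C2 at the transition state of the substituted carbon at terminal nitrogen path and -0.25 e on C1.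

The barriers are also on hand from the geometry optimisation itself, and the barrier in electronic energy above the separated molecules at B3LYP-D3(BJ)/def2-SVP in the gas phase on the substituted carbon at terminal nitrogen path, 10.7 kcal/mol, and that on the substituted carbon at substituted nitrogen path, 11.7 kcal/mol, are about the same.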